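A methyl group and a furan ring sit on the reacting carbon of the alcohol, and a methyl group sits on the nitrogen of the imine: `C[C@@H:6](c1ccoc1)[OH:1].C[N:9]=[CH2:8]>>C[C:6](c1ccoc1)=[O:1].C[NH:9][CH3:8]`. The step drawn here, read from left to right, is an uncatalysed transfer of two hydrogens from an alcohol to an imine. In the alcohol, C6 is a stereocentre as drawn, with four different groups on it: the methyl group, the furan ring, O1 and H6. O1 carries H1. The furan ring is joined to C6 through a ring carbon that has no bond to the ring oxygen. In the imine, C8 is a methylene end, double-bonded to N9. H6 passes from C6 to C8: H6-C6 breaks and H6-C8 forms. H1 passes from O1 to N9: O1-H1 breaks and H1-N9 forms. C6-O1 rises to a double bond, and C6 ends as the carbonyl carbon of a ketone, with its stereocentre gone. C8-N9 drops to a single bond. C8 ends as a methyl group, and N9 carries two methyl groups and the former H1. As its zero a barrier has the separated molecules; nothing was optimised in a solvent model: the gas-phase geometries are kept, and the energy in such a model is computed on them as they are; barriers are told in electronic energy, at B3LYP-D3(BJ)/def2-SVP. For this step a barrier of 16.1 kcal/mol in the gas phase stands beside one of 16.9 kcal/mol in a conductor-like polarizable continuum model of toluene: the change of medium shifts the barrier by +0.8 kcal/mol. In the class as counted, 167 steps, the barrier shifts by a median of +0.8 kcal/mol, in eight of ten steps by +0.4 kcal/mol to +1.1 kcal/mol; this step belongs to those counted and lies within that span. Turning to a further step of this class, add 0.8 kcal/mol to its barrier in the gas phase to estimate the one in the conductor-like model of toluene, in most cases within 0.4 kcal/mol, the farthest that the span runs from its median; what the margin covers is the shift's spread among the counted steps, not a model's error. Put to this step, the rule gives 16.1 kcal/mol plus 0.8 kcal/mol, or 16.9 kcal/mol: to the tenth the barrier computed in the conductor-like model of toluene; with nothing added the gap would be 0.8 kcal/mol.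

How often such an estimate holds was counted on some computed cases of the class; for further cases it may hold less often.

This step's gas-phase barrier is better taken from ωB97M-V/def2-TZVP, which on the same geometries gives 27.1 kcal/mol.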